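On seeing `CO[CH2:6][C:4]([CH3:9])=[O:1]` drawn beside `[CH2:9]=[C:4]1[O:1][C@@H:6]1OC` and `[H][H]`, the forecaster thought of an elimination of dihydrogen tied to a ring closure. The drawn structures say which bonds are involved. C6-H6 breaks and C9-H9 breaks. H6-H9 forms, and C6-O1 forms, so a three-membered ring of C6, O1 and C4 closes. C4-O1 drops to a single bond and C4-C9 rises to a double bond. C6 carries the methoxy group; C9 is the methyl carbon next to the carbonyl group.

How hard should this be? The forecaster reasoned that nothing in the reactant prepares the change. It reasoned that two strong bonds to hydrogen would have to give way at once while a small ring is built. The methoxy group was thought to offer some help to C6 and none to the ring. The forecaster expected a very large barrier on these arguments.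

Where on the path should the saddle point lie? The forecaster reasoned that the step would cost much energy, since the product would be a small ring plus released hydrogen. It expected a late transition state for such a step. Both bonds to hydrogen should then be substantially broken there.

Which of the two breaking bonds should be stretched further? The forecaster argued that C9-H9 belongs to the less polarized fragment. It thought that the loosening of C6-H6 would be assisted by the methoxy oxygen. The forecaster expected C9-H9 to be the longer of the two at the saddle point.

What does the geometry look like? In the transition state the reacting atoms form a ring of six atoms. The starting values are a C6-H6 distance of 1.11 Å at the reactant end of the path and a C9-H9 distance of 1.10 Å. At the saddle point the calculation gives lengths of 0.88 Å for H6-H9 and 2.22 Å for C6-O1 and 1.74 Å for C6-H6 and 1.80 Å for C9-H9 at the transition state. For the two breaking bonds, C9-H9 at the transition state, 1.80 Å, is longer than C6-H6, 1.74 Å. The ring bond ends with a C6-O1 distance of 1.49 Å at the product end of the path, and the hydrogen molecule with an H6-H9 distance of 0.76 Å.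

How far has each bond changed? A word on the measures: the charges are IAO charges and the bond orders are of Wiberg's kind, in the IAO basis, at B3LYP-D3(BJ)/def2-SVP. By these measures C6-H6 has covered 73% of the way to its product bond order at the transition state, and C9-H9 has covered 78% of the way to its product bond order. For the new bond between the hydrogens, H6-H9 has covered 63% of the way to its product bond order. For the ring closure, C6-O1 has covered 20% of the way to its product bond order. The calculation finds that on average the four forming and breaking bonds stand at 59% of their change in bond order, with a synchronicity of 0.78 at the transition state.

In which sequence do the bonds move? Along the path the bonds change in one stage. Within it, along the path C9-H9 and C6-H6 change together, and along the path C6-H6 and H6-H9 change together. As for the closing of the ring, along the path C6-H6 changes before C6-O1.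

What happens to the charges on the two hydrogens? The calculation gives H6 with a charge of 0.13 e at the reactant end of the path and H9 with a charge of 0.16 e. At the saddle point it gives H6 with a charge of -0.07 e at the transition state and H9 with a charge of 0.10 e.

How high is the climb? On the convention: energies are given in electronic energy at M06-2X/def2-TZVP//B3LYP-D3(BJ)/def2-SVP in the gas phase, unless something else is named, and a barrier is counted from the minimum at the reactant end of the path. The calculation gives a barrier of 109.0 kcal/mol in electronic energy above the minimum at the reactant end of the path at M06-2X/def2-TZVP//B3LYP-D3(BJ)/def2-SVP in the gas phase. For the step as a whole it gives a reaction energy of 60.8 kcal/mol in electronic energy between the minima at the two ends of the path at M06-2X/def2-TZVP//B3LYP-D3(BJ)/def2-SVP in the gas phase.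

Now the guesses, one at a time. On the height: the blind forecast of 108.0 kcal/mol for the barrier in electronic energy above the minimum at the reactant end of the path at M06-2X/def2-TZVP//B3LYP-D3(BJ)/def2-SVP in the gas phase came out 1.0 kcal/mol too low, which counts as a hit. On the place of the saddle point: the blind forecast that the transition state would be late does not hold: the saddle point is central. On the bond at the methoxy-bearing carbon: the blind forecast of 1.55 Å for C6-H6 at the transition state came out 0.19 Å too short. On the bond at the methyl carbon: the forecast of 1.68 Å for C9-H9 came out 0.12 Å too short, which counts as a hit.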